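The question: which bonds change in `c1coc(-[c:5]2nc[cH:1][n:4][n:6]2)n1.c1coc(C[C:7]#[CH:9])n1>>c1coc(C[c:7]2[c:5](-c3ncco3)nc[cH:1][cH:9]2)n1.[N:6]#[N:4]`, how far has each come at the transition state, and how high is the barrier?

The triazine ring on the left carries an oxazole ring on C5, and C5 is bonded to N6. C1 bears a hydrogen and is bonded to N4, and N4 is bonded to N6. On the alkyne, C9 bears a hydrogen, while C7 bears a methylene group that leads to a second oxazole ring. Partner A is `[cH:1]1cn[c:5](-c2ncco2)[n:6][n:4]1`, which bears C1, N4, C5 and N6, and partner B is `[CH:9]#[C:7]Cc1ncco1`, which bears C7 and C9.

Two bonds have to form, C1-C9 and C5-C7, and two have to break, C1-N4 and N6-C5. N4 and N6 leave as dinitrogen. The new ring contains C1, C9, C7 and C5, and it keeps the ring nitrogen and the ring carbon that lie between C5 and C1. In the product, the oxazole ring on C5 and the methylene group on C7 stand on neighbouring ring atoms.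

The step drawn here, read from left to right, is a Diels-Alder reaction of a triazine or pyridazine with an alkyne in which dinitrogen leaves in the same kinetic step. From the saddle point the path followed at this level leads down to the aromatic ring and dinitrogen and passes the bicyclic adduct's geometry without stopping at a minimum.

How far apart are the reacting atoms at the saddle point? The optimised structure has lengths of 2.00 Å for C1-C9 and 2.40 Å for C5-C7 and 1.39 Å for C1-N4 and 1.39 Å for N6-C5 at the transition state, with a single imaginary frequency of 515i cm-1. The two ring bonds start from a C1-N4 distance of 1.33 Å at the reactant end of the path and an N6-C5 distance of 1.34 Å.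

How far has each bond come, and where between reactant and product does the saddle point lie? For this question, by bond order is meant the Wiberg bond order in the IAO basis, by charge the IAO charge, at B3LYP-D3(BJ)/def2-SVP. The bond order of C1-C9 at the transition state, 0.43, is larger than that of C5-C7, 0.25, and the bond order of C1-N4 at the transition state, 1.21, and that of N6-C5, 1.22, are about the same. The four forming and breaking bonds have made 20% of their change in bond order on average at the transition state, and the transition state is early.

In what sequence do the bonds change? Along the reaction coordinate, along the path C1-C9 changes before C1-N4, and along the path C5-C7 changes before N6-C5. Along the path N6-C5 and C1-N4 change together. The path runs in two stages through a single transition state, with no minimum between them.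

Which partner gives electrons as the new bonds start? Partner B has given up 0.07 e of charge at the transition state, and partner A has taken up 0.07 e of charge at the transition state. Among the frontier orbitals, the gap from the HOMO of partner B to the LUMO of partner A at B3LYP-D3(BJ)/def2-SVP, 4.6 eV, is smaller than the gap from the HOMO of partner A to the LUMO of partner B at B3LYP-D3(BJ)/def2-SVP, 6.3 eV.

For the energies, unless the sentence names something else, read every energy as electronic energy at ωB97M-V/def2-TZVP on geometries from B3LYP-D3(BJ)/def2-SVP in the gas phase and every barrier as measured from the complex of the two partners. How high is the climb? The computed path crosses a barrier that comes to 28.9 kcal/mol in electronic energy above the complex of the two partners at ωB97M-V/def2-TZVP//B3LYP-D3(BJ)/def2-SVP in the gas phase.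

What does it cost to bend each partner into shape? In the calculation, the electronic distortion energy of partner B at B3LYP-D3(BJ)/def2-SVP in the gas phase, 14.2 kcal/mol, is smaller than that of partner A, 21.4 kcal/mol. Between the bent partners stands an electronic interaction energy of -19.9 kcal/mol between the two distorted partners at the transition state at B3LYP-D3(BJ)/def2-SVP in the gas phase.

Where does the step end? For the two ends of the path, the calculation finds a -99.1 kcal/mol reaction energy in electronic energy between the minima at the two ends of the path at ωB97M-V/def2-TZVP//B3LYP-D3(BJ)/def2-SVP in the gas phase.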